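`O=[c:2]1[o:8][c:4](-c2cccc(Oc3ccccc3)c2)[n:6][s:3]1`

Let us look first at what sits on the reacting atoms. C2 carries an exocyclic oxygen and is bonded to S3 and to O8 inside a five-membered ring. C4 is joined to O8 and to N6, and it bears a phenyl ring with a phenoxy group in the meta position. N6 is bonded to S3, and S3 to C2. We write the whole step on the board: `O=[c:2]1[o:8][c:4](-c2cccc(Oc3ccccc3)c2)[n:6][s:3]1>>O=[C:2]=[O:8].c1ccc(Oc2cccc([C:4]#[N+:6][S-:3])c2)cc1`.

The step drawn here, read from left to right, is a loss of carbon dioxide from a 1,3,4-oxathiazol-2-one to a nitrile sulfide.

As drawn, two bonds break, C4-O8 and S3-C2. On the right, C2 and O8 stand in carbon dioxide with the exocyclic oxygen, and C4, N6 and S3 stay with the aryl group in the nitrile sulfide.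

Before we open the calculation, let us go through what the structures alone led the forecaster to. The forecaster reasoned that breaking C4-O8 first would let C4 move toward a triple bond with N6. It reasoned that the negative charge would then rest on the piece holding O8, C2 and the exocyclic oxygen. The forecaster argued that breaking S3-C2 first would give a much poorer distribution of charge. The forecaster expected S3-C2 to lag behind C4-O8 in a single concerted motion with no intermediate. The forecaster judged the step to be roughly thermoneutral to mildly endothermic electronically. A step like that should have its transition state near the middle of the path. The forecaster inferred a figure for the barrier from the heating it thought such a step would need.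

With that on the board, we follow the path from the reactant end. We need a convention for what comes next: unless something else is named, an energy here is an electronic energy at B3LYP-D3(BJ)/def2-SVP in the gas phase, and a barrier is counted from the minimum at the reactant end of the path. The bond orders are of Wiberg's kind, in the IAO basis and the charges are IAO charges.

Take C4-O8 and S3-C2 on the climb. 26% into the stretch of the path in which the bonds change, the electronic energy at B3LYP-D3(BJ)/def2-SVP in the gas phase stands at 26.1 kcal/mol above the minimum at the reactant end of the path; C4-O8 is 1.79 Å long (bond order 0.61), S3-C2 is 2.01 Å long (0.77).

Where does the transition state lie? The transition state comes at 48% of the stretch of the path in which the bonds change. The blind forecast that the transition state would be central does not hold: judged by how far the bond changes have come, the transition state is late.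

How high does the path reach? The calculation gives a barrier of 33.4 kcal/mol in electronic energy above the minimum at the reactant end of the path at B3LYP-D3(BJ)/def2-SVP in the gas phase. We set beside it a barrier of 41.1 kcal/mol in electronic energy above the minimum at the reactant end of the path at ωB97M-V/def2-TZVP//B3LYP-D3(BJ)/def2-SVP in the gas phase. The blind forecast of 33.0 kcal/mol for the barrier in electronic energy above the minimum at the reactant end of the path at B3LYP-D3(BJ)/def2-SVP in the gas phase came out 0.4 kcal/mol too low, which counts as a hit.

Do C4-O8 and S3-C2 change together or one after the other? At the transition state, C4-O8 is further along than S3-C2. C4-O8 reaches half of its change at 32% of the stretch of the path in which the bonds change, and S3-C2 reaches half of its change at 48% of that stretch. The blind forecast that C4-O8 would change before S3-C2 along the path holds: along the path S3-C2 lags behind C4-O8.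

And the shape of the whole path? The forecast that the path would run in one stage holds: the path has a single stage.

Look once more at C4-O8 and S3-C2. 98% into the stretch of the path in which the bonds change, the electronic energy at B3LYP-D3(BJ)/def2-SVP in the gas phase stands at 18.7 kcal/mol above the minimum at the reactant end of the path; C4-O8 is 2.49 Å long (bond order 0.02), S3-C2 is 2.71 Å long (0.11).

At 98% of that stretch the path is not yet at its end: the energy there lies 10.9 kcal/mol above the minimum at the product end of the path. The calculation puts the step at a 7.8 kcal/mol reaction energy in electronic energy between the minima at the two ends of the path at B3LYP-D3(BJ)/def2-SVP in the gas phase. On the same geometries the more reliable ωB97M-V/def2-TZVP gives this step a reaction energy of +16.9 kcal/mol.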